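The forecaster's first thought on seeing the two structures was of push and pull: one molecule should feed electrons to the other. The reaction as drawn is `CC(=O)O/[CH:1]=[CH:3]/[C:4](C)=[CH2:8].C[C:9]#[C:2]C#N>>CC(=O)O[C@H:1]1[CH:3]=[C:4](C)[CH2:8][C:2](C#N)=[C:9]1C`. As drawn, from left to right, this step is a Diels-Alder reaction with an alkyne as the dienophile. Partner A is `[CH2:8]=[C:4](C)/[CH:3]=[CH:1]/OC(C)=O`, which bears C1, C3, C4 and C8, and partner B is `C[C:9]#[C:2]C#N`, which bears C2 and C9.

In partner A the acetoxy group stands on C1, at one end of the diene, a methyl group stands on C4, and C8 is the methylene at the other end. In partner B the cyano group stands on C2 and a methyl group on C9. The new bonds C8-C2 and C1-C9 close a six-membered ring of C1, C3, C4, C8, C2 and C9. As drawn, C8-C4 and C3-C1 drop to single bonds, C4-C3 rises to a double bond, and the triple bond C2-C9 ends as a double bond.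

The forecaster reasoned that the oxygen of the acetoxy group would raise the electron density of the diene and make C8 its most nucleophilic carbon. It reasoned, mistakenly, that the cyano group would make C2 the electrophilic end of the alkyne and leave C9 the more nucleophilic end, when in fact that group makes the far carbon, C9, the electrophilic end. The forecaster concluded that C8-C2 should be the shorter of the two new bonds at the transition state, with C1-C9 the longer. The forecaster thought the alkyne would be a somewhat sluggish partner. It reasoned that the strong push and pull should ease the climb. The barrier it expected would balance those two effects. The forecaster reasoned that two pi bonds would become sigma bonds and that the reaction should release a good deal of energy. It concluded that the transition state would be early, with bond formation short of the midpoint.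

The calculation speaks to these items one at a time, and geometry comes first. The optimised transition state has C8-C2 at 2.28 Å at the transition state. The forecast of 2.15 Å for C8-C2 turned out 0.13 Å too short, which counts as a hit. Across the forming ring stands C1-C9 at 2.30 Å. The forecast of 2.45 Å for C1-C9 turned out 0.15 Å too long, which counts as a hit. The finished ring has C8-C2 at 1.51 Å at the product end of the path and C1-C9 at 1.51 Å.

The course of the step is the next question. The path runs in one stage. Bond orders measure how far each change has gone, and the bond orders are of Wiberg's kind, in the IAO basis and the charges are IAO charges, at B3LYP-D3(BJ)/def2-SVP. The bond order of C8-C2 at the transition state, 0.28, and that of C1-C9, 0.28, are about the same. The two forming bonds have made 28% of their change in bond order on average at the transition state, with a synchronicity of 1.00 at the transition state. Along the four-carbon chain of partner A the calculation has C4-C3 with a bond order of 1.31 at the transition state, C8-C4 with a bond order of 1.53 and C3-C1 with a bond order of 1.50. The alkyne link of partner B stands as C2-C9 with a bond order of 2.31. The blind forecast that the transition state would be early holds: this is an early transition state.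

The frontier orbitals of the separate molecules come next. The calculation places the HOMO of partner A at -6.2 eV at B3LYP-D3(BJ)/def2-SVP and the LUMO of partner B at -1.2 eV at B3LYP-D3(BJ)/def2-SVP. Across the pair of molecules, the gap from the HOMO of partner B to the LUMO of partner A at B3LYP-D3(BJ)/def2-SVP, 7.0 eV, is larger than the gap from the HOMO of partner A to the LUMO of partner B at B3LYP-D3(BJ)/def2-SVP, 4.9 eV.

That leaves the energies, and for these unless something else is named, barriers are counted from the separated molecules and given in electronic energy, in the gas phase, at M06-2X/def2-TZVP//B3LYP-D3(BJ)/def2-SVP. Bringing each molecule into its shape at the saddle point has a cost. The electronic distortion energy of partner A at B3LYP-D3(BJ)/def2-SVP in the gas phase, 15.8 kcal/mol, and that of partner B, 16.4 kcal/mol, are about the same. Against that cost stands an electronic interaction energy of -16.1 kcal/mol between the two distorted partners at the transition state at B3LYP-D3(BJ)/def2-SVP in the gas phase. Over the whole step the calculation arrives at a -59.4 kcal/mol reaction energy in electronic energy between the separate, relaxed molecules of the two sides at M06-2X/def2-TZVP//B3LYP-D3(BJ)/def2-SVP in the gas phase.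

The climb itself comes as two figures. The first is a barrier that comes to 16.2 kcal/mol in electronic energy above the separated molecules at B3LYP-D3(BJ)/def2-SVP in the gas phase. The second is a barrier that comes to 21.9 kcal/mol in electronic energy above the separated molecules at M06-2X/def2-TZVP//B3LYP-D3(BJ)/def2-SVP in the gas phase. The blind forecast of 20.0 kcal/mol for the barrier in electronic energy above the separated molecules at M06-2X/def2-TZVP//B3LYP-D3(BJ)/def2-SVP in the gas phase turned out 1.9 kcal/mol too low, which counts as a hit.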